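`O=C1CC[N+:9](=[CH2:8])[N-:1]1.CCO[C:3](C)=[CH2:4]>>CCO[C@@:3]1(C)[CH2:8][N:9]2CCC(=O)[N:1]2[CH2:4]1`

`O=C1CC[N+:9](=[CH2:8])[N-:1]1.CC[C:3](C)=[CH2:4]>>CC[C@:3]1(C)[CH2:8][N:9]2CCC(=O)[N:1]2[CH2:4]1`

As drawn, from left to right, either reaction is a 1,3-dipolar cycloaddition of an azomethine imine to an alkene.

Single change between the two drawings: the group on C3, an ethoxy group in the ethoxy member and an ethyl group in the ethyl member. Through that group, C3 is bonded to oxygen in the ethoxy member and to a methylene carbon in the ethyl member. Everything else is shared. The dipole is one molecule in both: a five-membered ring of two adjacent nitrogens, a carbonyl carbon and two methylene carbons, carrying an exocyclic methylene. Its reacting atoms are C8, that exocyclic methylene carbon; N9, the formally positive nitrogen, doubly bonded to C8; and N1, the formally negative nitrogen, attached to the carbonyl carbon. On the alkene, C4 is a terminal methylene and C3 carries a methyl group plus the varied group. In both members C8-C3 forms and N1-C4 forms, while C8-N9 drops to a single bond and C3-C4 drops to a single bond. That puts the varied group directly on an atom that gains a bond. Each product is a neutral bicycle: two five-membered rings fused across the nitrogen-nitrogen bond, carbonyl kept. The new ring runs C3, C8, N9, N1, C4, with C3 now a stereocentre.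

Either member's barrier starts from the separated molecules; at 1.0 kcal/mol or less a gap counts as too close to call; the energies in both media rest on the geometries optimised in the gas phase; all barriers here are electronic energies from one level, B3LYP-D3(BJ)/def2-SVP. In the gas phase, the ethoxy member has a barrier of 14.7 kcal/mol and the ethyl member one of 9.7 kcal/mol, a gap of 5.0 kcal/mol with the ethyl member as the lower. In a conductor-like polarizable continuum model of acetonitrile one finds a barrier of 20.2 kcal/mol for the ethoxy member and of 14.0 kcal/mol for the ethyl member: the two lie 6.2 kcal/mol apart, and the ethyl member has the lower barrier. From the gas phase to the conductor-like model of acetonitrile the ethoxy member's barrier moves by +5.5 kcal/mol and the ethyl member's by +4.3 kcal/mol; with its sign, as the ethyl member's barrier less the ethoxy member's, the gap reads -5.0 kcal/mol and then -6.2 kcal/mol: a move of 1.2 kcal/mol. Among 105 counted pairs that 134 reactions of the class form, barriers move by 4.1 kcal/mol in the median, gaps by 0.8 kcal/mol, each taken without its sign; in eight of ten pairs the gap moves by 1.4 kcal/mol at most; the order that is called in the gas phase, in 79 pairs, stands in the conductor-like model of acetonitrile in 64, is turned round in none and is too close to call in 15; the class's count takes in this pair too. Where a further pair of the class comes in, what the gap is in the gas phase serves as the estimate in the conductor-like model of acetonitrile, and eight of ten stay within 1.4 kcal/mol of that; against a gap's 0.8 kcal/mol, a barrier's own median move is 4.1 kcal/mol: twice as much or more; these numbers leave aside how near the continuum model comes to the truth. Worked on this pair: a move of 1.2 kcal/mol, within the allowance of 1.4 kcal/mol; the order of the two holds, with the ethyl member the lower in the gas phase as in the conductor-like model of acetonitrile.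

How often such an estimate holds was counted on some computed cases of the class; for further cases it may hold less often.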